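How much does the barrier of this step differ from one level of theory to the next?

Start with the bonds to be made and broken in `C/[N:2]=[C:7](\c1ccc(Br)cc1)[N:5]=[N+:8]=[N-:9]>>C[n:2]1[c:7](-c2ccc(Br)cc2)[n:5][n:8][n:9]1`. N2-N9 forms as the one new bond, and no bond is drawn as breaking outright. N2-C7 and N5-N8 drop to single bonds, and C7-N5 rises to a double bond. Reading the left side, N2 carries the methyl group and is double-bonded to C7. C7 also bears the bromophenyl ring and a single bond to N5, the inner end of the azide chain N5, N8, N9. N8 carries the positive formal charge and N9, at the open end, the negative one. The product as drawn holds a five-membered ring of four nitrogens and one carbon.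

The step drawn here, read from left to right, is an azide-tetrazole ring closure.

The saddle point and the minima on both sides were optimised at B3LYP-D3(BJ)/def2-SVP, and every other level here is a single point on those geometries. So there are three things to ask. How high is the barrier at the geometry's own level? What does each single point give? How far does each stand from the geometry's own number?

What follows is electronic energy at B3LYP-D3(BJ)/def2-SVP in the gas phase wherever nothing else is named, with each barrier counted from the reactant at its lowest located minimum. The step itself faces a 13.0 kcal/mol barrier in electronic energy above the reactant at its lowest located minimum at B3LYP-D3(BJ)/def2-SVP in the gas phase.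

Now take the single points, one functional after the other and one basis set after the other. The series opens with a 12.1 kcal/mol barrier in electronic energy above the reactant at its lowest located minimum at B3LYP/6-31G(d)//B3LYP-D3(BJ)/def2-SVP in the gas phase. The second entry is a 13.7 kcal/mol barrier in electronic energy above the reactant at its lowest located minimum at B3LYP-D3(BJ)/def2-TZVP//B3LYP-D3(BJ)/def2-SVP in the gas phase. For the third, the calculation finds a 14.6 kcal/mol barrier in electronic energy above the reactant at its lowest located minimum at M06-2X/6-31G(d)//B3LYP-D3(BJ)/def2-SVP in the gas phase. The fourth entry is a 16.8 kcal/mol barrier in electronic energy above the reactant at its lowest located minimum at M06-2X/def2-TZVP//B3LYP-D3(BJ)/def2-SVP in the gas phase.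

What about the two sides of the step, each as a relaxed molecule? The geometry's own level has a reaction energy in electronic energy between the separate, relaxed molecules of the two sides at B3LYP-D3(BJ)/def2-SVP in the gas phase that comes to -17.9 kcal/mol. In the same order as before, the single points begin with a reaction energy in electronic energy between the separate, relaxed molecules of the two sides at B3LYP/6-31G(d)//B3LYP-D3(BJ)/def2-SVP in the gas phase that comes to -20.3 kcal/mol. Next comes a reaction energy in electronic energy between the separate, relaxed molecules of the two sides at B3LYP-D3(BJ)/def2-TZVP//B3LYP-D3(BJ)/def2-SVP in the gas phase that comes to -16.4 kcal/mol. The third entry is a reaction energy in electronic energy between the separate, relaxed molecules of the two sides at M06-2X/6-31G(d)//B3LYP-D3(BJ)/def2-SVP in the gas phase that comes to -24.4 kcal/mol. The fourth is a reaction energy in electronic energy between the separate, relaxed molecules of the two sides at M06-2X/def2-TZVP//B3LYP-D3(BJ)/def2-SVP in the gas phase that comes to -20.5 kcal/mol.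

That leaves the distance of each barrier from the geometry's own number, in the same order. To begin, set against B3LYP-D3(BJ)/def2-SVP, B3LYP/6-31G(d)//B3LYP-D3(BJ)/def2-SVP moves the barrier, counted from the reactant at its lowest located minimum, by 0.9 kcal/mol, which counts as about the same, both in electronic energy in the gas phase. For the second single point, set against B3LYP-D3(BJ)/def2-SVP, B3LYP-D3(BJ)/def2-TZVP//B3LYP-D3(BJ)/def2-SVP moves the barrier, counted from the reactant at its lowest located minimum, by 0.7 kcal/mol, which counts as about the same, both in electronic energy in the gas phase. Turning to the third, set against B3LYP-D3(BJ)/def2-SVP, M06-2X/6-31G(d)//B3LYP-D3(BJ)/def2-SVP raises the barrier, counted from the reactant at its lowest located minimum, by 1.6 kcal/mol, both in electronic energy in the gas phase. With the fourth, set against B3LYP-D3(BJ)/def2-SVP, M06-2X/def2-TZVP//B3LYP-D3(BJ)/def2-SVP raises the barrier, counted from the reactant at its lowest located minimum, by 3.7 kcal/mol, both in electronic energy in the gas phase.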